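`CC(C)[C:4]1=[C:5](C(F)(F)F)[CH2:3][N:2]=[N:7][CH2:6]1>>CC(C)[C:4]([C:5](C(F)(F)F)=[CH2:3])=[CH2:6].[N:2]#[N:7]`

`Fc1ccccc1[C:4]1=[C:5](C(F)(F)F)[CH2:3][N:2]=[N:7][CH2:6]1>>Fc1ccccc1[C:4]([C:5](C(F)(F)F)=[CH2:3])=[CH2:6].[N:2]#[N:7]`

Each of the two reactions drawn here, read from left to right, is a retro-Diels-Alder loss of dinitrogen from a 3,6-dihydropyridazine to a diene.

The isopropyl member and the 2-fluorophenyl member start from the same kind of six-membered ring, built from four carbons and two nitrogens. In both, the ring runs from C4 to C5, C3, N2, N7 and C6, and C6 closes back onto C4. C5-C4 is drawn as a double bond, and so is N7-N2. C3 and C6 are methylene carbons, each joining a ring carbon of the alkene to a nitrogen. C5 bears a trifluoromethyl group in both reactions.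

The bond changes are also shared. C3-N2 breaks and C6-N7 breaks, and no new bond joins atoms that were apart in the ring. In the carbon chain left behind, C3-C5 rises to a double bond, C4-C6 rises to a double bond, and C5-C4 drops to a single bond. N7-N2 becomes the triple bond of dinitrogen.

The one group that is changed stands on C4. In the isopropyl member, C4 carries an isopropyl group; in the 2-fluorophenyl member, it carries a phenyl ring with fluorine on the ring carbon next to the point of attachment. C4 keeps all three of its neighbours, and it sits next to C6, the atom that loses N7.

The products are dinitrogen and an open-chain diene with methylene ends at C3 and C6.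

The barriers are told in electronic energy, all of them at B3LYP-D3(BJ)/def2-SVP; the energies in both media rest on the geometries optimised in the gas phase; at 1.0 kcal/mol or less a gap counts as too close to call; the two barriers have one kind of zero: the reactant at its lowest located minimum.

For the isopropyl member the barrier in the gas phase is 10.7 kcal/mol, for the 2-fluorophenyl member it is 12.0 kcal/mol; the gap is 1.3 kcal/mol, and the lower barrier is the isopropyl member's.

In a conductor-like polarizable continuum model of acetonitrile the barrier is 12.9 kcal/mol for the isopropyl member and 13.0 kcal/mol for the 2-fluorophenyl member: 0.1 kcal/mol apart, and so too close to call.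

With the change of medium the isopropyl member's barrier moves by +2.2 kcal/mol and the 2-fluorophenyl member's by +1.0 kcal/mol; with its sign, as the 2-fluorophenyl member's barrier less the isopropyl member's, the gap reads +1.3 kcal/mol and then +0.1 kcal/mol: a move of 1.2 kcal/mol.

Among 315 counted pairs that 253 reactions of the class form, a single barrier moves by a median of 1.9 kcal/mol, the gap of a pair by a median of 0.4 kcal/mol, signs left aside; eight of ten gaps keep within 0.8 kcal/mol; the order that is called in the gas phase, in 144 pairs, stands in the conductor-like model of acetonitrile in 124, is turned round in 1 and is too close to call in 19; this pair is among those counted.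

If a further pair of this class is in question, the gap in the conductor-like model of acetonitrile is estimated as the gap in the gas phase, plus or minus 0.8 kcal/mol in eight cases of ten; the barriers themselves move at least twice as far: 1.9 kcal/mol in the median against 0.4 kcal/mol; these numbers leave aside how near the continuum model comes to the truth.

Here the gap moves by 1.2 kcal/mol and so lies beyond the 0.8 kcal/mol that eight of ten keep; the order of the two is called in the gas phase and too close to call in the conductor-like model of acetonitrile.

How often such an estimate holds was counted on some computed cases of the class; for further cases it may hold less often.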